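Bonds that change in `COC(=O)C[C:5]#[N+:7][S-:1].C1CC1[CH:8]=[CH2:4]>>COC(=O)C[C:5]1=[N:7][S:1][C@H:8](C2CC2)[CH2:4]1`: C5-C4 forms, S1-C8 forms, C5-N7 drops to a double bond, and C4-C8 drops to a single bond. Nothing breaks outright, and no hydrogen moves: C8 keeps its one hydrogen and C4 keeps its two.

The molecule on the left is a nitrile sulfide. C5 is the nitrile carbon, triple-bonded to N7, and S1 hangs on N7 as the end atom. As drawn, N7 carries the formal plus charge and S1 the formal minus charge. C5 also carries a methylene, and that methylene carries the ester group. The other molecule is vinylcyclopropane: C4 is the methylene end of the alkene, and C8 is the alkene carbon attached to the cyclopropyl ring.

So the two end atoms of the chain C5, N7, S1 each take one alkene carbon. Which way round? As drawn, S1 ends up on C8 and C5 on C4, which places the cyclopropyl group next to sulfur. Walking round the product from C5 gives N7, S1, C8, C4 and back to C5. The ring of the product has five atoms as drawn: one sulfur, one nitrogen and three carbons. The drawn product bears no formal charges. S1 stays attached to N7, and the double bond left in the ring lies between C5 and N7. C8 becomes a stereocentre: it now bears S1, C4, the cyclopropyl group and a hydrogen, and the product is drawn with one configuration there. The cyclopropyl ring and the ester group change no bond.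

No structure was relaxed in a solvent: each number there rests on single points at the gas-phase geometries and is set against the gas phase; energies are electronic, at B3LYP-D3(BJ)/def2-SVP, the barrier counted from the complex of the two partners; 0.5 kcal/mol or less counts as about the same. The calculation gives the step a barrier of 9.8 kcal/mol in the gas phase. In acetonitrile the conductor-like model raises the barrier by 0.8 kcal/mol and SMD raises it by 1.4 kcal/mol. In toluene the conductor-like model raises the barrier by 0.4 kcal/mol and SMD raises it by 0.9 kcal/mol: the first counts as about the same as in the gas phase. Between the two solvents in the conductor-like model the barrier differs by 0.4 kcal/mol, which counts as about the same. The charges are IAO charges. The labelled atoms are the nitrile carbon C5, the nitrogen N7 and the sulfur S1 of the nitrile sulfide and the alkene carbons C4 and C8; C5-C4 and S1-C8 form, C5-N7 drops to a double bond and C4-C8 drops to a single bond. Signs aside, the labelled atoms bear about as much charge at the transition state as at the reactant end of the path. Of every 100 steps computed alike whose labelled atoms bear about as much charge, signs aside, at the transition state, acetonitrile in the conductor-like model lowers the barrier in 47, leaves it about the same in 35 and raises it in 18: this step is one of the 18 with the higher barrier; in SMD acetonitrile raises this step's barrier.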